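Take `C[C:3](C)=[O+:1][O-:4].COC(=O)CC[SH:2]>>COC(=O)CC[S:2][C:3](C)(C)[O:1][OH:4]`: the bonds to make are C3-S2 and O4-H2, and the bond to break is S2-H2. As drawn, from left to right, this step is an addition of the S-H bond of a single thiol molecule across a carbonyl oxide, computed in the gas phase.

Two molecules stand on the left. The carbonyl oxide `C[C:3](C)=[O+:1][O-:4]` is a chain of three atoms, C3, O1 and O4. C3 carries two methyl groups and a double bond to O1. O1 bears a formal positive charge, and O4, bonded to O1 alone, bears a formal negative charge. The thiol `COC(=O)CC[SH:2]` is a methyl ester with two methylene groups attached to its carbonyl carbon. S2 stands at the end of that chain, bonded to a methylene carbon and to H2.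

One molecule stands on the right, `COC(=O)CC[S:2][C:3](C)(C)[O:1][OH:4]`. Its sulfur, S2, has two carbon neighbours: the methylene carbon and C3. H2 passes from S2 to O4, and O4 becomes the end of a hydroperoxide group. C3-O1 drops to a single bond, and the drawing of the product carries no formal charges. C3 has four single bonds, two to its methyl groups, one to S2 and one to O1.

Each reaction energy is taken between the separate, relaxed molecules of the two sides; the comparison is of electronic energies in the gas phase; the geometries come from B3LYP-D3(BJ)/def2-SVP and stay the same at both levels. The reaction energy of this step is -39.7 kcal/mol at B3LYP-D3(BJ)/def2-SVP, -34.7 kcal/mol at B3LYP-D3(BJ)/def2-TZVP: a shift of +5.0 kcal/mol. For this class (92 counted steps), the shift has a median of +6.0 kcal/mol, eight of ten from +5.2 kcal/mol to +7.4 kcal/mol; this step is among those counted and lies under that span. On a further step of the class, the reaction energy at B3LYP-D3(BJ)/def2-TZVP is estimated as the one at B3LYP-D3(BJ)/def2-SVP plus 6.0 kcal/mol; 1.4 kcal/mol is the margin (how far that span reaches from its median); it is the shift's spread that the margin measures: how near either level comes to the true value is another matter. On this step: -39.7 kcal/mol plus 6.0 kcal/mol gives -33.7 kcal/mol; the value computed at B3LYP-D3(BJ)/def2-TZVP is -34.7 kcal/mol; the difference, 1.0 kcal/mol, is inside the margin; taken over unchanged, the value at B3LYP-D3(BJ)/def2-SVP would lie 5.0 kcal/mol from the one at B3LYP-D3(BJ)/def2-TZVP; a step beyond the span's end nearer the median can still lie inside the margin, which is the span's longer side.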